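`C[C:9](=[NH:6])[O:2][CH2:3]/[CH:4]=[CH:5]/c1ccoc1`

Let me read the structures. C9 carries a methyl group, a double bond to N6 and a single bond to O2. O2 sits on C3, a methylene end. C3 is bonded to C4, and C4 is double-bonded to C5. C5 carries a furan ring. N6 has one hydrogen. I write the step down: `C[C:9](=[NH:6])[O:2][CH2:3]/[CH:4]=[CH:5]/c1ccoc1>>C[C:9]([NH:6][C@@H:5](c1ccoc1)[CH:4]=[CH2:3])=[O:2]`. N6-C5 forms. O2-C3 breaks. C4-C5 drops to a single bond and C3-C4 rises to a double bond. N6-C9 drops to a single bond and C9-O2 rises to a double bond. I count the atoms of the ring that the reacting atoms make at the transition state: six, in a chair.

As drawn, from left to right, this step is a [3,3]-sigmatropic rearrangement of an allylic imidate to an amide (the Overman type).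

Talk of bonds needs one convention: by bond order is meant the Wiberg bond order in the IAO basis.

What would one expect from these structures alone? The forecaster reasoned that the new carbon-oxygen double bond would be much stronger than the old carbon-nitrogen double bond. The step should then run strongly downhill. The forecaster concluded that this would make the transition state early. It argued that the furan ring should stabilise positive charge developing at C5. Cleavage of O2-C3 should therefore run ahead of formation of N6-C5. The forecaster expected one continuous event with no intermediate. It reasoned that conjugation with the ring would lower the barrier, and it guessed a figure for it.

Now I walk the path. Unless something else is named, an energy here is an electronic energy at B3LYP-D3(BJ)/def2-SVP in the gas phase and a barrier is counted from the minimum at the reactant end of the path. Does it run in one go or in parts? The blind forecast that the path would run in one stage holds: the path runs in one stage.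

I look at N6-C5 and O2-C3. 3% into the stretch of the path in which the bonds change, the electronic energy at B3LYP-D3(BJ)/def2-SVP in the gas phase stands at 22.4 kcal/mol above the minimum at the reactant end of the path; N6-C5 is 2.47 Å long (bond order 0.05), O2-C3 is 1.54 Å long (0.83).

Where does the transition state lie? 43% of the stretch of the path in which the bonds change lies before the transition state. The blind forecast that the transition state would be early does not hold: early or late is judged here by the bond orders: on average the two forming and breaking bonds have come 47% of their way at the transition state (early under 40%, late over 60%), which makes it central; the place on the way, in per cent of the stretch, is a second measure.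

How high is it? The calculation gives a barrier that comes to 41.1 kcal/mol above the minimum at the reactant end of the path, in electronic energy at ωB97M-V/def2-TZVP//B3LYP-D3(BJ)/def2-SVP in the gas phase. The path's own figure is a barrier that comes to 36.6 kcal/mol above the minimum at the reactant end of the path, in electronic energy at B3LYP-D3(BJ)/def2-SVP in the gas phase. The blind forecast of 27.0 kcal/mol for the barrier in electronic energy above the minimum at the reactant end of the path at B3LYP-D3(BJ)/def2-SVP in the gas phase proved 9.6 kcal/mol too low.

Do the two drawn bonds change together or one after the other? O2-C3 reaches half of its change at 35% of the stretch of the path in which the bonds change, and N6-C5 reaches half of its change at 57% of that stretch. O2-C3 is further along than N6-C5 at the transition state. Turning to the sequence: the blind forecast that O2-C3 would change before N6-C5 along the path has the numbers leaning in its favour: they put O2-C3 ahead, though not by enough on every measure for a firm call.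

I go back to N6-C5 and O2-C3 once more. 98% into the stretch of the path in which the bonds change, the electronic energy at B3LYP-D3(BJ)/def2-SVP in the gas phase stands at 13.2 kcal/mol above the minimum at the reactant end of the path; N6-C5 is 1.59 Å long (bond order 0.88), O2-C3 is 2.44 Å long (0.03).

The path goes on beyond the point at 98% of that stretch: the energy there is still 25.8 kcal/mol above the minimum at the product end of the path. The step has a -12.6 kcal/mol reaction energy between the minima at the two ends of the path, in electronic energy at B3LYP-D3(BJ)/def2-SVP in the gas phase.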